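Groups at the reacting atoms, as drawn in `[H]/N=[CH:9]\[N:6](O)/[C:8](N)=[N:5]/[H]>>[H]/N=[CH:9]\[NH:5]/[C:8](N)=[N:6]/O`: N6 carries a hydroxy group and sits between two carbons; C8 carries an amino group and a double bond to N5; N5 carries one hydrogen; C9 carries one hydrogen and a double bond to an imine nitrogen, which bears one hydrogen of its own. A carbon-nitrogen bond forms, a carbon-nitrogen bond breaks, a carbon-nitrogen single bond becomes a double bond and a carbon-nitrogen double bond becomes a single bond: this pattern the step shares with the other members of its class, steps that start from one molecule, all from two public data sets, all recomputed alike. Membership goes by the changing bonds and by which of them share an atom, not by what else the molecule bears; the largest member has 9 non-hydrogen atoms. The reactant `[H]/N=[CH:9]\[N:6](O)/[C:8](N)=[N:5]/[H]` is an open chain, with C8 bound to three nitrogens and C9 to two. Four atoms take part: C9, N6, C8 and N5. The imine unit on C9 changes its nitrogen partner: N6-C9 breaks and C9-N5 forms. Both N6 and N5 sit on C8, so C9 shifts between two neighbours of one carbon, and at the saddle point the reacting atoms form a ring of four atoms. On the C8 side, N6-C8 rises to a double bond and C8-N5 drops to a single bond. In the product `[H]/N=[CH:9]\[NH:5]/[C:8](N)=[N:6]/O`, the new bond puts the imine unit on N5, which now bears C9, C8 and its hydrogen, while N6 bears the hydroxy group and its double bond to C8. On geometries from B3LYP-D3(BJ)/def2-SVP throughout: electronic energies in the gas phase, with barriers from the minimum at the reactant end of the path. This step's barrier is 44.8 kcal/mol at B3LYP-D3(BJ)/def2-SVP and 43.7 kcal/mol at ωB97M-V/def2-TZVP: it moves by -1.1 kcal/mol. For that change the class's median is -0.6 kcal/mol over 83 steps computed alike; eight of ten lie between -2.2 kcal/mol and +4.5 kcal/mol; this step lies inside that span. A median move of -0.6 kcal/mol is less than the scatter around it: the allowance counts for more than the median; take the barrier at B3LYP-D3(BJ)/def2-SVP of a next step computed alike and add the median of its class; the barrier at ωB97M-V/def2-TZVP should lie within 5.1 kcal/mol of that: eight of ten or more of the counted steps lay inside. If nothing is added, this step's barrier at B3LYP-D3(BJ)/def2-SVP is 1.1 kcal/mol off the one at ωB97M-V/def2-TZVP; the class's median added gives a sum of 44.2 kcal/mol, 0.5 kcal/mol away: within the allowance. This step is one of the 83 steps counted.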